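In the reaction `[H]/N=[CH:8]\[O:7][N:4](C)C>>[H]/N=[CH:8]\[N+:4](C)(C)[O-:7]`, C8 bears a hydrogen atom and a double bond to an imine nitrogen that has a hydrogen of its own, while O7 joins C8 to N4, and N4 carries two methyl groups. A class here gathers steps in which the same bonds change; in this step a carbon-nitrogen bond forms and a carbon-oxygen bond breaks; its fellow members are steps that start from one molecule, from two public data sets, recomputed here. For the class it counts which bonds change and which of them share an atom, nothing else in the molecule; no member has more than 10 non-hydrogen atoms. The reactant is an open chain of six non-hydrogen atoms, with no ring and no formal charge. The two bonds that change share C8: the C8-O7 bond breaks and the N4-C8 bond forms in the same step. The carbon C8, with its hydrogen and its double bond to the imine nitrogen, passes from O7 to N4, the atom next to O7 along the chain. The product `[H]/N=[CH:8]\[N+:4](C)(C)[O-:7]` is an amine oxide whose new bond is N4-C8: N4 now bears C8, O7 and the two methyl groups with a formal positive charge, O7 is a terminal oxygen with a formal negative charge, and C8 bears N4 in the place of O7. Electronic energies in the gas phase, barriers from the minimum at the reactant end of the path; both levels on geometries from B3LYP-D3(BJ)/def2-SVP. This step's barrier reads 43.3 kcal/mol at B3LYP-D3(BJ)/def2-SVP and 41.6 kcal/mol at ωB97M-V/def2-TZVP, a move by -1.7 kcal/mol. Its class, 120 steps computed alike, has a median of -0.6 kcal/mol for that change, with eight of ten from -2.1 kcal/mol to +3.6 kcal/mol: this step lies inside that span. A median move of -0.6 kcal/mol is less than the scatter around it: the allowance counts for more than the median; the barrier at ωB97M-V/def2-TZVP of a next step computed alike is estimated by its barrier at B3LYP-D3(BJ)/def2-SVP with the class's median added, give or take 4.2 kcal/mol: of the steps counted, eight of ten or more bear that out. This step's own barriers, 43.3 kcal/mol at B3LYP-D3(BJ)/def2-SVP and 41.6 kcal/mol at ωB97M-V/def2-TZVP, differ by 1.7 kcal/mol; the class's median added gives a sum of 42.7 kcal/mol, 1.1 kcal/mol away: within the allowance. This step is one of the 120 steps counted.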